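`[CH:4]#[N+:7][NH-:2].COC(=O)C[C:3]#[C:9]C`

Five atoms make up the ring we want to follow, C4, N7, N2, C3 and C9, and we put them on the board in the reaction as drawn: `[CH:4]#[N+:7][NH-:2].COC(=O)C[C:3]#[C:9]C>>COC(=O)C[c:3]1[nH:2][n:7][cH:4][c:9]1C`. The step drawn here, read from left to right, is a 1,3-dipolar cycloaddition of a nitrile imine to an alkyne.

Let us take the left-hand side first. In `[CH:4]#[N+:7][NH-:2]` we have three heavy atoms in a chain. C4 carries one hydrogen and is joined to N7 by a triple bond. N7 carries the formal positive charge and is joined to N2 by a single bond. N2 carries one hydrogen and the formal negative charge. In `C[C:9]#[C:3]CC(=O)OC` the other two ring atoms are the ends of a triple bond. C3 bears a methylene group, which leads on to the methyl ester group, and C9 bears a methyl group.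

Now the right-hand side, `COC(=O)C[c:3]1[nH:2][n:7][cH:4][c:9]1C`. All five atoms sit in one ring there, with a hydrogen still on N2 and on C4, the methylene group still on C3 and the methyl group still on C9. Reading across, two bonds form: C4-C9 joins the carbon end of the chain to the carbon bearing the methyl group, and N2-C3 joins the nitrogen end to the carbon bearing the methylene group. The triple bonds C4-N7 and C9-C3 are drawn as ring bonds on the right, and N7-N2 is part of the ring too.

We need a common language for energies and bonds before we ask anything of the calculation. What follows is electronic energy at B3LYP-D3(BJ)/def2-SVP in the gas phase, with each barrier counted from the complex of the two partners, wherever nothing else is named. Bond orders are Wiberg bond orders in the IAO basis and charges are IAO charges. The path has a single stage.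

That leaves us with the place and the height of the transition state, and with the state of C4-C9 and N2-C3 there. Where does the transition state lie? 23% of the stretch of the path in which the bonds change lies before the transition state. How high does it stand? The calculation finds a barrier that comes to 15.2 kcal/mol in electronic energy above the complex of the two partners at B3LYP-D3(BJ)/def2-SVP in the gas phase. Beside it stands a barrier that comes to 16.2 kcal/mol in electronic energy above the complex of the two partners at ωB97M-V/def2-TZVP//B3LYP-D3(BJ)/def2-SVP in the gas phase. How far have the two forming bonds come there? At the transition state the two forming bonds stand, on average, at 17% of their change in bond order; under 40% counts as early and over 60% as late, so it is early; the per cent of the stretch measures something else, the place on the way.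

Now we put a finger on C4 and C9, and on N2 and C3, and read the distances between them. 26% into the stretch of the path in which the bonds change, the electronic energy at B3LYP-D3(BJ)/def2-SVP in the gas phase stands at 15.0 kcal/mol above the complex of the two partners; C4-C9 is 2.31 Å long (bond order 0.28), N2-C3 is 2.31 Å long (0.26). We keep our finger on C4-C9 and N2-C3. 100% into that stretch the energy stands at -87.2 kcal/mol; C4-C9 is 1.45 Å long (bond order 1.26), N2-C3 is 1.42 Å long (1.19). The path goes on beyond the point at 100% of that stretch: the energy there is still 13.1 kcal/mol above the minimum at the product end of the path. Overall, the step has a -100.3 kcal/mol reaction energy in electronic energy between the minima at the two ends of the path at B3LYP-D3(BJ)/def2-SVP in the gas phase.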